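`COC(=O)[N-:3]/[N+:5](C)=[N:8]/C.C[C:6]#[C:1]C(F)(F)F`

N3 carries a methoxycarbonyl group and the formal negative charge. Its neighbour N5 carries a methyl group and the formal positive charge, and N5 is double-bonded to N8, which carries a second methyl group. That makes a chain of three nitrogens with a different group at each end, drawn as `COC(=O)[N-:3]/[N+:5](C)=[N:8]/C`. The other partner is an internal alkyne, `C[C:6]#[C:1]C(F)(F)F`: C6 carries a methyl group and C1 carries a trifluoromethyl group.

Written out, the step is `COC(=O)[N-:3]/[N+:5](C)=[N:8]/C.C[C:6]#[C:1]C(F)(F)F>>COC(=O)[N:3]1[N:5](C)[N:8](C)[C:1](C(F)(F)F)=[C:6]1C`.

I read that arrow atom by atom. Each end of the nitrogen chain picks up one alkyne carbon: N8 bonds to C1, and N3 bonds to C6. The nitrogen with the ester group therefore lands on the carbon with the methyl group, and the nitrogen with the methyl group lands on the carbon with the trifluoromethyl group. Two bonds form, N8-C1 and N3-C6, and no bond breaks. N8-N5 drops to a single bond, and C1-C6 drops from a triple to a double bond. The formal charges on N3 and N5 are gone in the drawn product, `COC(=O)[N:3]1[N:5](C)[N:8](C)[C:1](C(F)(F)F)=[C:6]1C`: every nitrogen there has three single bonds, and the one multiple bond left in the ring is C1-C6. The new ring has five atoms: N3, N5, N8, C1 and C6. The ester group, the methyl groups and the carbon-fluorine bonds come through untouched.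

How high is the pass on the way to this ring?

Energies are electronic, at B3LYP-D3(BJ)/def2-SVP; the barrier is counted from the complex of the two partners; each number in a solvent rests on single points at the gas-phase geometries and is set against the gas phase; 0.5 kcal/mol or less counts as about the same. For this ring closure the calculation gives a barrier of 15.6 kcal/mol in the gas phase. The conductor-like model raises the barrier by 0.3 kcal/mol in acetonitrile and raises it by 0.2 kcal/mol in toluene: both count as about the same as in the gas phase. SMD leaves the barrier unchanged to the tenth of a kcal/mol in acetonitrile and lowers it by 0.2 kcal/mol in toluene: both count as about the same as in the gas phase. For each solvent the two continuum models, the conductor-like one and SMD, give barriers within 0.5 kcal/mol of each other.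

By charge is meant the IAO charge. The labelled atoms are the three chain nitrogens N3, N5 and N8 and the two alkyne carbons C1 and C6, and at them N8-C1 and N3-C6 form, N8-N5 drops to a single bond and C1-C6 drops from a triple to a double bond. Signs aside, the labelled atoms bear 0.23 e less charge at the transition state than at the reactant end of the path. Take 100 steps computed alike whose labelled atoms bear over 0.10 e less charge, signs aside, at the transition state: acetonitrile in the conductor-like model lowers the barrier in 31 of them, leaves it about the same in 37 and raises it in 32; this step is among the 37 with about the same barrier; in SMD acetonitrile leaves this step's barrier about the same.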